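Here is the step, and you start by reading the groups around its reacting atoms: `C[C@H]1[C@H](C(F)(F)F)[C@@H:2]2[CH:4]=[CH:8][C@H:9]1[C:5](=O)[O:1]2>>O=[C:5]=[O:1].C[C@H]1[C@H](C(F)(F)F)[CH:2]=[CH:4][CH:8]=[CH:9]1`. The step drawn here, read from left to right, is a retro-Diels-Alder loss of carbon dioxide from the bicyclic adduct of a 2-pyrone and an alkene. What sits on the two carbons that lose the bridge? C2 carries one hydrogen and O1, and its saturated ring neighbour bears the trifluoromethyl group. C9 carries one hydrogen and the carbonyl carbon C5, and its saturated ring neighbour bears a methyl group. Those two substituted neighbours are bonded to each other. On the other side, C4 and C8, the alkene carbons of the adduct, each carry one hydrogen and link C2 to C9. The bridge between C2 and C9 consists of O1 and C5, and C5 also carries a carbonyl oxygen. Which bonds break? You have two: C9-C5 and C2-O1. The bridge leaves as carbon dioxide, in which O1-C5 rises to a double bond. What becomes of the carbocycle? It is a six-membered ring holding C2, C4, C8, C9 and the two substituted neighbours. C4-C2 and C9-C8 each rise to a double bond, and C8-C4 drops to a single bond. The level is B3LYP-D3(BJ)/def2-SVP throughout, and the kind of energy is electronic; every structure stays as optimised in the gas phase; a solvent model changes the energy alone; the zero of every barrier is the reactant at its lowest located minimum. From a conductor-like polarizable continuum model of acetonitrile to the SMD (solvation model based on density) continuum model of acetonitrile this step's barrier goes from 30.9 kcal/mol to 31.3 kcal/mol; the shift with the change of model is +0.4 kcal/mol. Among the steps counted for the class, 400 in all, the median shift of the barrier is +0.3 kcal/mol; eight of ten lie between +0.1 kcal/mol and +0.4 kcal/mol; this step belongs to those counted and lies at the upper edge of that span. When a further step of the class is taken up, add 0.3 kcal/mol to its barrier in the conductor-like model of acetonitrile to estimate the one in the SMD model of acetonitrile; the margin that goes with the estimate is 0.2 kcal/mol, the span's greatest distance from the median; the margin takes up the spread of the shift: how near a continuum model comes to a real solvent is another matter; the margin of this class is larger than half of its median shift (0.2 kcal/mol against 0.3 kcal/mol): in eight of ten counted steps the barrier shifts the same way, by +0.1 kcal/mol at one end and +0.4 kcal/mol at the other. Worked through for this step, 30.9 kcal/mol plus 0.3 kcal/mol equals 31.2 kcal/mol; the barrier computed in the SMD model of acetonitrile is 31.3 kcal/mol; the gap, 0.1 kcal/mol, lies inside the margin; with nothing added the gap would be 0.4 kcal/mol.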